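`CO[C:4](C)=[C:7]=O.COC[CH:8]=[O:9]`

C4 of the ketene `CO[C:4](C)=[C:7]=O` carries a methoxy group and a methyl group, and a double bond ties it to C7, which also holds a doubly bound oxygen. The partner is the aldehyde `COC[CH:8]=[O:9]`: its C8 bears one hydrogen and a methoxymethyl group, and a double bond ties it to O9.

Which bonds change on the way to `COC[C@H:8]1[O:9][C:7](=O)[C@:4]1(C)OC`? Two bonds form, C4-C8 and C7-O9. C4-C7 drops to a single bond, and C8-O9 drops to a single bond. The drawn product holds a four-membered ring of C4, C7, O9 and C8, with the methyl and methoxy groups still on C4 and the methoxymethyl group still on C8.

The saddle point of this step and the minima on both sides were optimised at B3LYP-D3(BJ)/def2-SVP. Each energy at another level is a single point on those structures. How high is the saddle point at the level of the optimisation, and what does the whole step release? The level is B3LYP-D3(BJ)/def2-SVP in the gas phase and the energies are given in electronic energy, unless something else is named; a barrier is counted from the separated molecules. The calculation gives a barrier of 9.7 kcal/mol in electronic energy above the separated molecules at B3LYP-D3(BJ)/def2-SVP in the gas phase. For the whole step, it gives a -43.3 kcal/mol reaction energy in electronic energy between the separate, relaxed molecules of the two sides at B3LYP-D3(BJ)/def2-SVP in the gas phase.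

How much of these numbers belongs to the level? The structures now stay as they are. Next comes a barrier of 8.6 kcal/mol in electronic energy above the separated molecules at PBE0-D3(BJ)/def2-SVP//B3LYP-D3(BJ)/def2-SVP in the gas phase. Across the whole step, the same structures yield a -51.2 kcal/mol reaction energy in electronic energy between the separate, relaxed molecules of the two sides at PBE0-D3(BJ)/def2-SVP//B3LYP-D3(BJ)/def2-SVP in the gas phase. As for the shift, going from B3LYP-D3(BJ)/def2-SVP to PBE0-D3(BJ)/def2-SVP//B3LYP-D3(BJ)/def2-SVP, in electronic energy in the gas phase, lowers the barrier, counted from the separated molecules, by 1.1 kcal/mol.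

What remains is a third functional on those structures, ωB97X-D/def2-SVP. Its single point comes to a barrier of 13.4 kcal/mol in electronic energy above the separated molecules at ωB97X-D/def2-SVP//B3LYP-D3(BJ)/def2-SVP in the gas phase. For the whole step, there stands a -49.4 kcal/mol reaction energy in electronic energy between the separate, relaxed molecules of the two sides at ωB97X-D/def2-SVP//B3LYP-D3(BJ)/def2-SVP in the gas phase. As for the shift here, going from B3LYP-D3(BJ)/def2-SVP to ωB97X-D/def2-SVP//B3LYP-D3(BJ)/def2-SVP, in electronic energy in the gas phase, raises the barrier, counted from the separated molecules, by 3.8 kcal/mol.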